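I start with what is drawn. The azide is `CS(=O)(=O)[N:2]=[N+:1]=[N-:9]`. A methanesulfonyl group sits on N2, N1 stands in the middle, and N9 is the bare terminal nitrogen. The alkyne is `CCOC[C:3]#[CH:7]`. C3 carries the ethoxymethyl chain, and C7 carries a bare hydrogen.

The two ends of the azide must meet the two ends of the triple bond. I see two ways to pair them. The first way is `CS(=O)(=O)[N:2]=[N+:1]=[N-:9].CCOC[C:3]#[CH:7]>>CCOC[c:3]1[n:9][n:1][n:2](S(C)(=O)=O)[cH:7]1`. Here N2-C7 forms and N9-C3 forms. I call it the path with the substituted carbon at the terminal nitrogen. Its product is `CCOC[c:3]1[cH:7][n:2](S(C)(=O)=O)[n:1][n:9]1`, with the sulfonyl nitrogen N2 bonded to the ring carbon that bears hydrogen. The second way is `CS(=O)(=O)[N:2]=[N+:1]=[N-:9].CCOC[C:3]#[CH:7]>>CCOC[c:3]1[n:2](S(C)(=O)=O)[n:1][n:9][cH:7]1`. Here N2-C3 forms and N9-C7 forms. I call it the path with the substituted carbon at the substituted nitrogen. Its product is `CCOCc1cnnn1S(C)(=O)=O`, with the chain and the sulfonyl group on neighbouring ring atoms. Each product is a five-membered ring.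

Which pairing should have the lower barrier? The forecaster reasoned that the sulfonyl group would pull electron density out of the azide. It reasoned that the azide's empty orbital would meet the alkyne's filled orbital. The forecaster mistakenly expected that empty orbital to sit most heavily on N2, though in an azide that orbital is larger on the terminal nitrogen, N9. It expected the filled orbital to be largest on C7. The forecaster reasoned that the side chain would push density toward that far end. On the mistaken premise about the azide, that overlap would join N2 to C7 and leave N9 to close onto C3. The forecaster thought that the sulfonyl group would press against the side chain if N2 met C3. It thought that C7 would bend out of linearity with ease. The forecaster expected that the substituted carbon at terminal nitrogen path would have the lower barrier.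

Now the energies: unless something else is named, an energy here is an electronic energy at ωB97M-V/def2-TZVP on geometries from B3LYP-D3(BJ)/def2-SVP in the gas phase and a barrier is counted from the separated molecules. The blind forecast that the substituted carbon at terminal nitrogen path would have the lower barrier does not hold: the barrier in electronic energy above the separated molecules at ωB97M-V/def2-TZVP//B3LYP-D3(BJ)/def2-SVP in the gas phase on the substituted carbon at terminal nitrogen path, 18.4 kcal/mol, and that on the substituted carbon at substituted nitrogen path, 18.8 kcal/mol, are about the same.

I write down the gap next. In the computed numbers, the barrier in electronic energy above the separated molecules at ωB97M-V/def2-TZVP//B3LYP-D3(BJ)/def2-SVP in the gas phase of the substituted carbon at substituted nitrogen path and that of the substituted carbon at terminal nitrogen path lie 0.4 kcal/mol apart, which counts as about the same. On these two barriers, the substituted carbon at terminal nitrogen path and the substituted carbon at substituted nitrogen path lie too close to name a winner.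

I move on to the products. In the calculation, the reaction energy in electronic energy between the separate, relaxed molecules of the two sides at ωB97M-V/def2-TZVP//B3LYP-D3(BJ)/def2-SVP in the gas phase on the substituted carbon at terminal nitrogen path, -67.5 kcal/mol, and that on the substituted carbon at substituted nitrogen path, -67.0 kcal/mol, are about the same.

Now the saddle points. The bond orders are of Wiberg's kind, in the IAO basis and the charges are IAO charges, at B3LYP-D3(BJ)/def2-SVP. I ask where each one stands on its path, and the transition state is early in both paths. I put the two structures side by side. The two paths are about the same in the mean share of their change in bond order that the two forming bonds have made, the charge on N2 and the charge on N9, all at the transition state.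

What differs? I take the balance of the new bonds, starting with the pair N9-C3 and N2-C7. N9-C3 and N2-C7 are about equally far along at the transition state of the substituted carbon at terminal nitrogen path. Now I set both paths beside each other on that question. The synchronicity at the transition state of the substituted carbon at terminal nitrogen path, 1.00, is larger than that at the transition state of the substituted carbon at substituted nitrogen path, 0.91.

The alkyne carbons come next. The first path shows a charge of -0.18 e on C7 at the transition state of the substituted carbon at terminal nitrogen path and a charge of -0.06 e on C3. The second path shows a charge of -0.22 e on C7 at the transition state of the substituted carbon at substituted nitrogen path and a charge of -0.01 e on C3.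

One last pair of computed barriers remains. The barrier in electronic energy above the separated molecules at B3LYP-D3(BJ)/def2-SVP in the gas phase on the substituted carbon at substituted nitrogen path, 9.5 kcal/mol, is lower than that on the substituted carbon at terminal nitrogen path, 12.4 kcal/mol.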